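The ring of atoms in which the bonds change can be picked out from the labels of the reaction as drawn: `COC(=O)[N-:2]/[N+:8](C)=[N:7]/C.C1[CH:3]=[CH:4]1>>COC(=O)[N:2]1[N:8](C)[N:7](C)[C@H:3]2C[C@@H:4]12`. As drawn, from left to right, this step is a 1,3-dipolar cycloaddition of an azimine to an alkene. At the transition state the reacting atoms N2, N8, N7, C3 and C4 form a ring of five atoms, and the shape is endo.

Take the azimine. Its three nitrogens make a chain, with N8 in the middle and N2 and N7 at the ends. N2 carries the formal negative charge, N8 carries the formal positive charge, and a double bond joins N8 to N7. Each of N7 and N8 bears a methyl group. N2 bears a methoxycarbonyl group, bonded through its carbonyl carbon, and this is the only carbonyl group in the molecule.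

The partner is cyclopropene, a three-membered ring made of C3, C4 and one methylene carbon. C3 and C4 share the double bond, each of them bears one hydrogen, and the methylene carbon is bonded to both. As drawn, the alkene carbons carry no other group.

Now the bonds. Two bonds form: N7-C3 joins the end of the chain bearing the methyl group to one alkene carbon, and N2-C4 joins the end bearing the methoxycarbonyl group to the other. The two new bonds differ at the nitrogen end, while C3 and C4 bear the same groups. No bond breaks. N7-N8 drops to a single bond, and C3-C4 drops to a single bond. N8-N2 is drawn as a single bond on both sides of the arrow.

The product is a neutral molecule with no formal charges left on N2 and N8. It contains a five-membered ring of N2, N8, N7, C3 and C4. The three-membered ring survives, fused to the new ring along C3-C4. Each nitrogen now has three single bonds, apart from the carbonyl group's own double bond to oxygen, and the methyl groups and the methoxycarbonyl group stay on the atoms that carried them.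

At B3LYP-D3(BJ)/def2-SVP in the gas phase: electronic energies, counted from the complex of the two partners; a bond's progress is the share made of its change in Wiberg bond order between the path's two ends. The barrier comes to 5.9 kcal/mol, the reaction energy to -52.7 kcal/mol. At the saddle point N7-C3 measures 2.22 Å (bond order 0.29) and N2-C4 measures 2.26 Å (bond order 0.26). On the mean the two forming bonds have come 26% of their way at the saddle point; the 45 steps of its class computed alike show a median of 39%, eight of ten between 35% and 41%: this step lies under the lower end of that span. Up to a reaction energy of -26.9 kcal/mol, their median, these steps make up the more downhill half, with saddle points at a median of 38%; the other half at 40%: in this class the bonds have come less far at the saddle points of the more downhill steps; this step is of the more downhill half. Its class beside two others computed alike, in the order of their median reaction energies; each gives that median and the median of how far the bonds have come at the saddle points: 405 steps of the kind a 1,3-dipolar cycloaddition of a sulfine (a thiocarbonyl oxide) to an alkyne: -57.5 kcal/mol, 30%; this step's own class, 45 steps: -26.9 kcal/mol, 39%; 42 steps of the kind a Chugaev elimination: +2.6 kcal/mol, 45%. A next step of this step's class has 4 points to allow for around the class's median: eight of ten or more of its steps keep within that; less far the more downhill that next step is. At the more reliable ωB97M-V/def2-TZVP the median reaction energy for the 1,3-dipolar cycloaddition of a sulfine to an alkyne would be about -50 kcal/mol in place of -57.5 kcal/mol.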